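Look with me at the drawing, and begin with what sits on the reacting atoms: `c1c2c(cc(c1N1C(=O)c3ccccc3C1=O)F)O[C@@H](C)C(N2C[C:5]#[CH:4])=O.C1CC([N:3]=[N+:2]=[N-:8])CCC1>>C1(N(c2c(cc3O[C@H](C(N(c3c2)C[c:5]2[cH:4][n:3]([n:2][n:8]2)C2CCCCC2)=O)C)F)C(=O)c2c1cccc2)=O`. What do you see on the substrate? C4 is the terminal carbon of the triple bond and bears one hydrogen. C5, its neighbour, bears a methylene group, and that methylene is joined to the amide nitrogen of the substrate's ring. And on the cyclohexyl azide? N3 carries the cyclohexyl ring, N2 is the central nitrogen with its formal plus charge, and N8 is the terminal nitrogen with its formal minus charge.

Now, which bonds have to form? Two of them: C4-N3 and C5-N8. In the product you find a new five-membered ring with three nitrogens in a row. This is a cycloaddition of an azide to a terminal alkyne that gives the 1,4-triazole.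

One note on terms before we go on: Wiberg bond orders and charges were computed with GFN2-xTB. You can now put the open questions to the saddle point. Which of the two new bonds is the tighter there? How much of the triple bond is left, and what of the azide's two nitrogen-nitrogen bonds? The neural network potential OrbMol v2 produced both energies and geometries. The potential was trained to match ωB97M-V with def2-TZVPD. A small network trained on similar steps at the potential's target DFT level corrected both geometries and energies.

Take the distances. C4-N3 at the saddle point, 2.09 Å, is shorter than C5-N8, 2.18 Å. Set beside that, the product has C4-N3 of length 1.34 Å in the path's last minimum and C5-N8 measuring 1.36 Å at the product end. The two forming bonds at the transition state carry a bond order of 0.28 for C4-N3 at the saddle point and a bond order of 0.26 for C5-N8. What about the alkyne? You find a bond order of 2.58 for C4-C5. In the azide, the computed structure has a bond order of 1.46 for N3-N2 and a bond order of 2.10 for N2-N8.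

How high is the climb, then? Note that the measure is gas-phase electronic energy, from the separated molecules. The calculation yields a 13.9 kcal/mol barrier. And where does the step finish? For the whole step you have a -79.2 kcal/mol reaction energy, between the separated, relaxed molecules of both sides. A single starting conformer underlies the barrier.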